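I begin with what the forecaster could see, and what not. It could see the two structures, the bonds that change, the level and the medium. It could see no number from the calculation. I lay out what it had. The step as drawn is `Brc1ccc([CH2:6][OH:8])cc1.C[C:7](CF)=[O:1]>>Brc1ccc([CH:6]=[O:8])cc1.C[C@H:7](CF)[OH:1]`. The step drawn here, read from left to right, is an uncatalysed transfer of two hydrogens from an alcohol to a carbonyl group. Partner A is `[OH:8][CH2:6]c1ccc(Br)cc1`, which bears H6, H8, C6 and O8, and partner B is `C[C:7](=[O:1])CF`, which bears O1 and C7.

Now I read the drawing. The ring of partner A carries a bromine. C6 stands on that ring and bears H6 and O8. O8 bears H8. In partner B, C7 carries a methyl group and a fluoromethyl group, and it is double-bonded to O1. Two bonds form: H6-C7 and H8-O1. Two bonds break: H6-C6 and O8-H8. C6-O8 rises to a double bond. C7-O1 drops to a single bond. Partner A ends as an aldehyde, and partner B ends as a secondary alcohol.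

That is all the forecaster had to go on. The forecaster reasoned that a cyclic transfer with no metal or acid at hand would be costly. The forecaster thought the fluoromethyl group would make C7 a better hydride acceptor. It thought the bromophenyl ring would help C6 carry positive character. The forecaster reasoned that the overall reaction should be close to thermoneutral. Bringing two molecules together should carry an entropy cost as well. The forecaster guessed a free energy barrier from these points.

The forecaster reasoned that moving a hydride-like hydrogen between two carbons would be the hard part. It expected that move to be roughly symmetric. H6-C6 should therefore be strongly stretched at the transition state. The forecaster argued that proton transfer between oxygens would be easy. O8-H8 should stretch only modestly. The forecaster concluded that near-balanced energetics and a symmetric hydrogen would put the transition state in the centre.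

Now I go to the calculation. I want the energy account next. Energies are given in free energy (harmonic, 1 atm) at ωB97M-V/def2-TZVP//B3LYP-D3(BJ)/def2-SVP in the gas phase and a barrier is counted from the separated molecules, unless something else is named. I split the climb into reshaping and contact. The 44.4 kcal/mol of electronic energy to distort partner A, the 16.2 kcal/mol of electronic energy to distort partner B and the electronic interaction energy of -43.9 kcal/mol between them add up to the barrier of 16.7 kcal/mol in electronic energy above the separated molecules at B3LYP-D3(BJ)/def2-SVP in the gas phase. The electronic distortion energy of partner B at B3LYP-D3(BJ)/def2-SVP in the gas phase, 16.2 kcal/mol, is smaller than that of partner A, 44.4 kcal/mol. A continuum around the molecules is one more check. At B3LYP-D3(BJ)/def2-SVP, in electronic energy, the SMD (solvation model based on density) continuum model of acetonitrile in place of the gas phase raises the barrier, counted from the separated molecules, by 2.5 kcal/mol. Across the whole step I note a -0.7 kcal/mol reaction energy at ωB97M-V/def2-TZVP//B3LYP-D3(BJ)/def2-SVP in the gas phase, in free energy (harmonic, 1 atm), between the separate, relaxed molecules of the two sides. Now I commit to the free energy barrier. One set of structures, the saddle point and the minima on both sides as optimised at B3LYP-D3(BJ)/def2-SVP, gives a barrier in free energy (harmonic, 1 atm) above the separated molecules in the gas phase of 26.7 kcal/mol at B3LYP-D3(BJ)/def2-SVP, 32.0 kcal/mol at B3LYP-D3(BJ)/def2-TZVP, 33.9 kcal/mol at M06-2X/6-31G(d), 31.0 kcal/mol at ωB97X-D/def2-SVP and 36.6 kcal/mol at ωB97M-V/def2-TZVP. The blind forecast of 45.0 kcal/mol for the barrier in free energy (harmonic, 1 atm) above the separated molecules at ωB97M-V/def2-TZVP//B3LYP-D3(BJ)/def2-SVP in the gas phase turned out 8.4 kcal/mol too high.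

Next comes the saddle point itself. It has a single imaginary frequency of 1462i cm-1. The path has a single stage. I take the carbon-hydrogen bond at C6 now. The path opens with H6-C6 measuring 1.11 Å at the reactant end of the path. The saddle point has H6-C6 measuring 1.34 Å at the transition state. The forecast of 1.35 Å for H6-C6 turned out 0.01 Å too long, which counts as a hit.

The oxygen-hydrogen bond of partner A is my next stop. Here I see O8-H8 measuring 0.97 Å at the reactant end of the path. The saddle point has O8-H8 measuring 1.18 Å at the transition state. The forecast of 1.15 Å for O8-H8 turned out 0.03 Å too short, which counts as a hit.

The two hydrogens must also arrive somewhere. At the saddle point I find H6-C7 measuring 1.34 Å and H8-O1 measuring 1.21 Å. The path closes with H6-C7 measuring 1.11 Å at the product end of the path and H8-O1 measuring 0.98 Å.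

The bond orders are of Wiberg's kind, in the IAO basis and the charges are IAO charges, at B3LYP-D3(BJ)/def2-SVP. Now I ask how far each bond has come. The bond order of H6-C6 at the transition state, 0.46, and that of O8-H8, 0.46, are about the same. The bond order of H6-C7 at the transition state, 0.44, and that of H8-O1, 0.42, are about the same. The two carbon-oxygen bonds stand at a C6-O8 bond order of 1.28 at the transition state and a C7-O1 bond order of 1.29. Charge crosses between the partners too: partner A has given up 0.21 e of charge at the transition state, and partner B has taken up 0.21 e of charge at the transition state.

The motion over the saddle divides up among the bonds. H6-C6 makes up 19% of the stretching of the four forming and breaking bonds in the imaginary mode, and O8-H8 makes up 30% of the stretching of the four forming and breaking bonds in the imaginary mode. H6-C7 makes up 20% of the stretching of the four forming and breaking bonds in the imaginary mode, and H8-O1 makes up 31% of the stretching of the four forming and breaking bonds in the imaginary mode.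

One question is left: where does the saddle point sit? The four forming and breaking bonds have made 49% of their change in bond order on average at the transition state. H6-C7, H8-O1, H6-C6 and O8-H8 are about equally far along at the transition state. The blind forecast that the transition state would be central holds: the saddle point is central.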